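Let us put on the board what the forecaster could see, and what it could not. It saw the reactant `CC(=O)O/[CH:9]=[CH:5]/[CH2:7][O:8][C:6](C)=[CH2:4]` and the product `CC(=O)O[C@H:9]([CH2:4][C:6](C)=[O:8])[CH:5]=[CH2:7]`, the bonds that change, the boat shape of the ring of six reacting atoms, and the method. It saw no energy, no length and no bond order.

We read the drawing ourselves. C4 and C6 are the isopropenyl unit, and C6 is bound to O8. O8 is bound to C7, and C7 continues through C5 to C9. C9 carries the acetoxy group, C6 a methyl group. In the product C4-C9 forms and O8-C7 breaks. C6-O8 rises to a double bond, and so does C7-C5. C4-C6 drops to a single bond, and so does C5-C9.

Now the reasoning from the structures alone. The forecaster reasoned that the boat puts the two three-atom fragments in an eclipsed arrangement, and it reasoned that this would cost energy against the other folding. The barrier should therefore sit above that of a plain shift of this type. The forecaster thought the methyl group on C6 would support the developing carbonyl character and take a little off the barrier. The forecaster argued that the acetoxy oxygen on C9 could stabilise positive charge on the allyl fragment, so the carbon-oxygen bond should be further gone while the new carbon-carbon bond should still be long. It thought the carbonyl of the acetoxy group would damp that donation, so the loosening was expected to be moderate. The forecaster judged that the bond reorganisation would be roughly synchronous, and it concluded that the transition state would be central.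

We turn to the calculation and begin with geometry. O8-C7 is the bond that is given up, and the starting minimum has O8-C7 at 1.42 Å at the reactant end of the path. At the saddle point we find O8-C7 at 1.98 Å at the transition state. For this bond, the forecast of 2.00 Å for O8-C7 is 0.02 Å longer than the calculated value and counts as a hit. The other end of the ring is the bond being made, and the optimised structure shows C4-C9 at 2.40 Å. The forecast of 2.30 Å for C4-C9 is 0.10 Å shorter than the calculated value and counts as a hit. The vibration that carries the system over the top is a single imaginary frequency of 415i cm-1.

How far have the two bonds come? A word on terms: by bond order is meant the Wiberg bond order in the IAO basis, by charge the IAO charge, at B3LYP-D3(BJ)/def2-SVP. The saddle point carries a bond order of 0.38 for O8-C7 at the transition state and a bond order of 0.29 for C4-C9. In terms of progress, O8-C7 has covered 60% of the way to its product bond order, while C4-C9 has covered 29% of the way to its product bond order. The bond reorganisation is thus less synchronous than the forecaster judged, with the breaking bond ahead. Over both bonds, on average the two forming and breaking bonds stand at 45% of their change in bond order. On where the saddle point lies along the path, the blind forecast that the transition state would be central holds: the saddle point is central.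

Now the height. Our convention: energies are given in free energy (low modes after Grimme, 1 atm) at ωB97M-V/def2-TZVP//B3LYP-D3(BJ)/def2-SVP in the gas phase, unless something else is named, and a barrier is counted from the minimum at the reactant end of the path. The step ends at a -18.8 kcal/mol reaction energy in free energy (low modes after Grimme, 1 atm) between the minima at the two ends of the path at ωB97M-V/def2-TZVP//B3LYP-D3(BJ)/def2-SVP in the gas phase. The climb out of the reactant minimum comes out as a 32.5 kcal/mol barrier in free energy (low modes after Grimme, 1 atm) above the minimum at the reactant end of the path at ωB97M-V/def2-TZVP//B3LYP-D3(BJ)/def2-SVP in the gas phase. As to that number, the blind forecast of 31.0 kcal/mol for the barrier in free energy (low modes after Grimme, 1 atm) above the minimum at the reactant end of the path at ωB97M-V/def2-TZVP//B3LYP-D3(BJ)/def2-SVP in the gas phase lies 1.5 kcal/mol under the calculated value and counts as a hit.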